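How do the atoms rearrange when this small molecule splits into two, and how high is the barrier of that step?

Start with the groups at the reacting atoms, as drawn in `C=[CH:3][O:5][C:2](=C)[NH2:4]>>C=[C:2]=[O:5].C=[CH:3][NH2:4]`. C2 carries three things: the amino group with N4 and its two hydrogens, the oxygen O5, and a double bond to a methylene end. O5 links C2 to C3, and C3 bears one hydrogen and a double bond to a second methylene end. The steps of one class all share one pattern of changing bonds between the same elements; in this step a carbon-nitrogen bond forms, a carbon-nitrogen bond breaks, a carbon-oxygen bond breaks and a carbon-oxygen single bond becomes a double bond; the members are steps that start from one molecule, taken from two public data sets and computed anew. For the class it counts which bonds change and which of them share an atom, nothing else in the molecule; no member has more than 10 non-hydrogen atoms.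

In the reactant `C=[CH:3][O:5][C:2](=C)[NH2:4]`, N4 and C3 are joined through C2 and O5 alone. One bond forms, N4-C3. Two bonds break, C3-O5 and C2-N4. C2-O5 rises to a double bond. At the saddle point the reacting atoms C2, O5, C3 and N4 form a ring of four atoms. The first product is `C=[C:2]=[O:5]`, where C2 now bears two double bonds, one to O5 and one to its methylene end. The second product is `C=[CH:3][NH2:4]`, where C3 now bears the amino group in place of the oxygen.

Gas phase, electronic energies, barriers from the minimum at the reactant end of the path; the geometries come from B3LYP-D3(BJ)/def2-SVP. From M06-2X/def2-TZVP to ωB97M-V/def2-TZVP this step's barrier goes from 58.9 kcal/mol to 56.3 kcal/mol: by -2.6 kcal/mol. The 128 steps of its class computed alike show -2.5 kcal/mol in the median for that change, eight of ten between -3.8 kcal/mol and -1.5 kcal/mol: this step lies inside that span. The barrier at ωB97M-V/def2-TZVP of a next step computed alike is estimated by its barrier at M06-2X/def2-TZVP with the class's median added, give or take 1.3 kcal/mol: in the class itself that held for eight of ten or more of the steps. If nothing is added, this step's barrier at M06-2X/def2-TZVP is 2.6 kcal/mol off the one at ωB97M-V/def2-TZVP; the sum with the median, 56.4 kcal/mol, is 0.1 kcal/mol off, within the allowance. The 128 steps counted include this step.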